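Look first at what sits around the reacting atoms. In `CC(C)(C)[N+:1](=[CH2:6])[O-:5]` the nitrogen N1 carries a tert-butyl group, a formal positive charge and a double bond to the methylene carbon C6, while O5 bears the negative charge. In `FC(F)(F)[C:8]#[CH:9]` the carbon C8 carries the trifluoromethyl group and C9 carries only a hydrogen. Which bonds must appear? C6-C9 forms and O5-C8 forms, and a ring of five atoms closes to give `CC(C)(C)N1CC=C(C(F)(F)F)O1`.

What would you say about the climb from the drawings alone? The forecaster reasoned that the trifluoromethyl group pulls electron density out of the alkyne and that this should ease the approach of the nitrone. It thought that the tert-butyl group would leave the approach open. It expected bending the linear alkyne to cost something, and it expected a middling climb overall. For the reaction energy, the forecaster reasoned that pi bonds are traded for two sigma bonds, and it expected a strong release of energy.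

Now you need a convention: unless something else is named, an energy here is an electronic energy at ωB97M-V/def2-TZVP on geometries from B3LYP-D3(BJ)/def2-SVP in the gas phase, and a barrier is counted from the separated molecules. With that fixed, the saddle point stands at a barrier in electronic energy above the separated molecules at ωB97M-V/def2-TZVP//B3LYP-D3(BJ)/def2-SVP in the gas phase that comes to 8.0 kcal/mol. On the height of the climb, the blind forecast of 14.0 kcal/mol for the barrier in electronic energy above the separated molecules at ωB97M-V/def2-TZVP//B3LYP-D3(BJ)/def2-SVP in the gas phase was 6.0 kcal/mol too high. Across the whole step the calculation finds a -54.6 kcal/mol reaction energy in electronic energy between the separate, relaxed molecules of the two sides at ωB97M-V/def2-TZVP//B3LYP-D3(BJ)/def2-SVP in the gas phase. The blind forecast of -36.0 kcal/mol for the reaction energy in electronic energy between the separate, relaxed molecules of the two sides at ωB97M-V/def2-TZVP//B3LYP-D3(BJ)/def2-SVP in the gas phase was 18.6 kcal/mol too high.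

What happens as you change the kind of energy? For the zero-point step, going from electronic energy to electronic energy with zero-point energy at B3LYP-D3(BJ)/def2-SVP in the gas phase raises the barrier, counted from the separated molecules, by 1.1 kcal/mol. Next, going from electronic energy to enthalpy at B3LYP-D3(BJ)/def2-SVP in the gas phase moves the barrier, counted from the separated molecules, by 0.7 kcal/mol, which counts as about the same. The free energy of activation is the free energy of the transition state minus that of the chosen starting point, thermal and entropic terms included. Here you get a barrier in free energy (harmonic, 1 atm) above the separated molecules at ωB97M-V/def2-TZVP//B3LYP-D3(BJ)/def2-SVP in the gas phase that comes to 21.1 kcal/mol. Treating the low modes differently leaves you with a barrier in free energy (low modes after Grimme, 1 atm) above the separated molecules at ωB97M-V/def2-TZVP//B3LYP-D3(BJ)/def2-SVP in the gas phase that comes to 22.0 kcal/mol. Changing the standard state as well leads to a barrier in free energy (low modes after Grimme, 1 M) above the separated molecules at ωB97M-V/def2-TZVP//B3LYP-D3(BJ)/def2-SVP in the gas phase that comes to 20.1 kcal/mol.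

And from where do you count? The two partners can form a complex, and from that zero the same saddle point shows a barrier in electronic energy above the complex of the two partners at ωB97M-V/def2-TZVP//B3LYP-D3(BJ)/def2-SVP in the gas phase that comes to 12.1 kcal/mol. On the geometry's own level, counted from the complex of the two partners the barrier in electronic energy at B3LYP-D3(BJ)/def2-SVP in the gas phase is 6.3 kcal/mol higher than counted from the separated molecules. The depth of the complex is no sharp number here: in a double-zeta basis close partners borrow each other's basis functions, and that lowers both the complex and the transition state by a few kcal/mol against the separated molecules.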